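Student: Where does the hydrogen go in this step, and how far along is it at the top of the climb?

Tutor: Begin with the groups around the reacting atoms, as drawn: `Clc1cccc([C:4]#[N+:7][CH-:8]/[CH:3]=[CH:9]\[CH3:1])c1>>Clc1cccc(/[CH:4]=[N:7]/[CH:8]=[CH:3]\[CH:9]=[CH2:1])c1`. C4 carries the chlorophenyl ring and is triple-bonded to N7, which bears the formal positive charge. N7 is joined to C8, which bears the formal negative charge. From C8 the chain runs on to the double bond C9-C3, and C9 carries the methyl carbon C1, with H1 as one of its hydrogens. As drawn, from left to right, this step is a [1,6] shift of hydrogen from a methyl group, cis to the dipole on the far carbon of the vinyl group, to the nitrile carbon of a C-vinyl nitrile ylide, giving a 2-azatriene.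

Now count the changes. One bond forms, H1-C4, and one breaks, H1-C1. Along the chain, C1-C9 and C3-C8 each rise to a double bond, C9-C3 drops to a single bond, and C4-N7 drops from a triple to a double bond. That leaves several open questions. How long are the two bonds to H1 at the saddle point? How far has each come? Does H1 carry charge with it? How high is the climb, and where does it end?

Take the distances. The methyl group starts with an H1-C1 distance of 1.10 Å at the reactant end of the path. The saddle point shows 1.45 Å for H1-C4 and 1.29 Å for H1-C1 at the transition state.

For progress we need bond orders: bond orders are Wiberg bond orders in the IAO basis and charges are IAO charges, at B3LYP-D3(BJ)/def2-SVP. In the calculation, H1-C4 has made 41% of its change in bond order at the transition state, and H1-C1 has made 42% of its change in bond order. At the transition state, H1-C1 and H1-C4 are about equally far along. This is a central transition state, and along the path the bonds change in one stage. The chain is changing in the same step: the saddle point carries C1-C9 with a bond order of 1.25 at the transition state, C3-C8 with a bond order of 1.29 and C9-C3 with a bond order of 1.57.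

What about the migrating atom? The calculation places 0.13 e on H1 at the reactant end of the path, and then 0.12 e on H1 at the transition state.

Now the energies. The level is PBE0-D3(BJ)/def2-TZVP//B3LYP-D3(BJ)/def2-SVP in the gas phase, the energies are given in electronic energy and a barrier is counted from the reactant at its lowest located minimum, unless something else is named. The climb comes out as a barrier of 11.5 kcal/mol at PBE0-D3(BJ)/def2-TZVP//B3LYP-D3(BJ)/def2-SVP in the gas phase, in electronic energy, above the reactant at its lowest located minimum. The step ends in the azatriene, with a -27.1 kcal/mol reaction energy at PBE0-D3(BJ)/def2-TZVP//B3LYP-D3(BJ)/def2-SVP in the gas phase, in electronic energy, between the reactant and the product, each at its lowest located minimum.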